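`C=C[C:2]#[N+:3][O-:8].C[C:7](c1ncco1)=[S:9]`

The bonds to be made are C2-S9 and O8-C7, and no bond is broken outright, in the reaction `C=C[C:2]#[N+:3][O-:8].C[C:7](c1ncco1)=[S:9]>>C=C[C:2]1=[N:3][O:8][C@@:7](C)(c2ncco2)[S:9]1`. As drawn, from left to right, this step is a 1,3-dipolar cycloaddition of a nitrile oxide to a thiocarbonyl group. The nitrile oxide is `C=C[C:2]#[N+:3][O-:8]`. Its reacting chain runs from C2 through N3 to O8: C2 is triply bonded to N3, N3 carries a formal positive charge, and O8 carries a formal negative charge. O8 is a terminal atom, bonded to N3 alone. C2 bears a vinyl group, and the carbon-carbon double bond of that group stands directly next to the C2-N3 triple bond. The partner is `C[C:7](=[S:9])c1ncco1`. Its thiocarbonyl group consists of C7 doubly bonded to S9, and S9 is bonded to no other atom. C7 bears a methyl group and an oxazole ring, which is attached through the ring carbon lying between the ring nitrogen and the ring oxygen.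

The atoms pair up in one way as drawn: C2 joins S9, and O8 joins C7. The product is `C=C[C:2]1=[N:3][O:8][C@@:7](C)(c2ncco2)[S:9]1`. It contains a five-membered ring made of C2, N3, O8, C7 and S9, of which the nitrile oxide brings three atoms and the thiocarbonyl group brings two. In this ring, C2-N3 drops to a double bond and S9-C7 drops to a single bond. N3-O8 is drawn as a single bond on both sides of the arrow, and the formal charges on N3 and O8 are absent from the product. O8 now has two neighbours, N3 and C7, and S9 has two neighbours, C2 and C7. C2 keeps its vinyl group, and C7 keeps its methyl group and its oxazole ring. C7 therefore carries four different substituents in the product, and it is drawn with a defined configuration. The vinyl group and the oxazole ring are drawn alike on both sides of the arrow, each directly beside a reacting atom. At the saddle point, the reacting atoms form a ring of five atoms.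

How far a bond has come means the share that it has made of its change in Wiberg bond order between the path's two ends; energies are electronic, at B3LYP-D3(BJ)/def2-SVP, in the gas phase, counted from the complex of the two partners. The barrier comes to 9.4 kcal/mol, the reaction energy to -24.5 kcal/mol. The saddle point in numbers: C2-S9 2.39 Å (bond order 0.31) and O8-C7 2.44 Å (bond order 0.17). 24%: so far, on the mean, the two forming bonds have come at the saddle point; over 64 steps of the class, computed alike, the median is 23%, and the middle eight tenths run from 18% to 24%: this step lies at the upper edge of that span, within a point of its end. These steps split at their median reaction energy, -35.4 kcal/mol: the more downhill half has its saddle points at a median of 20%, the other half at 24%: in this class the bonds have come less far at the saddle points of the more downhill steps; this step is of the less downhill half. Its class beside two others computed alike, in the order of their median reaction energies; each gives that median and the median of how far the bonds have come at the saddle points: this step's class, 64 steps: -35.4 kcal/mol, 23%; a gas-phase addition of the O-H bond of a single water or alcohol molecule across a carbonyl oxide, 45 steps: -31.3 kcal/mol, 27%; a loss of carbon dioxide from a 1,3,4-oxathiazol-2-one to a nitrile sulfide, 201 steps: +8.4 kcal/mol, 62%. A next step of this step's class has 5 points to allow for around the class's median: eight of ten or more of its steps keep within that; less far the more downhill that next step is. B3LYP-D3(BJ)/def2-SVP puts this step's reaction energy too high: on the same geometries ωB97M-V/def2-TZVP gives -36.6 kcal/mol. At ωB97M-V/def2-TZVP the median reaction energy for this step's class would be about -45 kcal/mol in place of -35.4 kcal/mol. At ωB97M-V/def2-TZVP the median reaction energy for the loss of carbon dioxide from a 1,3,4-oxathiazol-2-one to a nitrile sulfide would be about +17 kcal/mol in place of +8.4 kcal/mol.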